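The forecaster could see the two structures, the bonds that change, the level and the medium; it saw no number of the calculation. The step as drawn is `C=C=[C:6]=[CH2:7].O=[CH:1][NH2:9]>>C=C=[CH:6][CH3:7].O=[C:1]=[NH:9]`. Partner A is `[NH2:9][CH:1]=O`, which bears C1, H9, H1 and N9, and partner B is `C=C=[C:6]=[CH2:7]`, which bears C6 and C7. Reading the drawing atom by atom, H1 leaves C1 and lands on C6, and H9 leaves N9 and lands on C7. H1-C6 and H9-C7 form, and C1-H1 and N9-H9 break. In the same step N9-C1 rises to a double bond and C7-C6 drops to a single bond. The reacting atoms C1, H1, C6, C7, H9 and N9 form a ring of six atoms at the transition state.

The forecaster reasoned that partner A should be a poor source of hydrogen. It argued that C1-H1 should be strong and should weaken only as the new double bond to N9 develops. The forecaster thought N9-H9 more willing to break, since N9 would gain the double bond directly. The forecaster judged the terminal double bond of partner B to be unusually reactive. That reactivity should lower the barrier, but the intrinsic cost of the cyclic double transfer should stay large. The forecaster concluded that the barrier would come from this balance between a reactive partner and a costly transfer. The two transfers were expected to run out of step. H9 was thought to move ahead, with its new bond to C7 already fairly short. H1 should lag, with a longer forming bond to C6, because C1-H1 should resist stretching. The forecaster reasoned that a moderately exothermic step with both hydrogens roughly midway should have a central transition state.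

The calculation locates a saddle point with a single imaginary frequency of 1670i cm-1. The path has a single stage. H9-C7 makes up 38% of the stretching of the four forming and breaking bonds in the imaginary mode, and N9-H9 makes up 35% of the stretching of the four forming and breaking bonds in the imaginary mode.

The optimised saddle point has H1-C6 at 1.35 Å at the transition state. The forecast of 1.55 Å for H1-C6 was 0.20 Å too long. The transfer of H9 shows H9-C7 at 1.45 Å; the forecast of 1.45 Å for H9-C7 was exactly right, which counts as a hit. The guess that H9 would move ahead and H1 would lag does not hold: H1-C6 is the shorter of the two forming bonds. On the side of the breaking bonds, the path starts from C1-H1 at 1.12 Å at the reactant end of the path and then reaches C1-H1 at 1.34 Å at the transition state. The bond to nitrogen has N9-H9 at 1.01 Å at the reactant end of the path and then N9-H9 at 1.24 Å at the transition state.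

Bond orders give the same ring in another measure. Bond orders are Wiberg bond orders in the IAO basis and charges are IAO charges, at B3LYP-D3(BJ)/def2-SVP. The two bonds in the making carry an H1-C6 bond order of 0.44 at the transition state and an H9-C7 bond order of 0.39. The two bonds being given up keep a C1-H1 bond order of 0.44 and an N9-H9 bond order of 0.51. The heavy-atom bonds of the ring stand at an N9-C1 bond order of 1.54 and a C7-C6 bond order of 1.30. How far has each transfer come? C1-H1 and H1-C6 are about equally far along at the transition state, and N9-H9 and H9-C7 are about equally far along at the transition state. On average the four forming and breaking bonds stand at 46% of their change in bond order at the transition state. The blind forecast that the transition state would be central holds: the transition state is central.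

Charge moves between the partners on the way to this point. Partner A has given up 0.15 e of charge at the transition state, and partner B has taken up 0.15 e of charge at the transition state. The terminal carbon C7 carries a charge of -0.30 e on C7 at the reactant end of the path and then a charge of -0.44 e on C7 at the transition state. On the other side of the ring, C1 bears a charge of 0.32 e on C1 at the reactant end of the path and then a charge of 0.39 e on C1 at the transition state.

The energies of the step come next. The level is ωB97M-V/def2-TZVP//B3LYP-D3(BJ)/def2-SVP in the gas phase and the energies are given in electronic energy, unless something else is named; a barrier is counted from the complex of the two partners. For the frontier orbitals of the two partners, the gap from the HOMO of partner B to the LUMO of partner A at B3LYP-D3(BJ)/def2-SVP, 7.5 eV, is larger than the gap from the HOMO of partner A to the LUMO of partner B at B3LYP-D3(BJ)/def2-SVP, 5.4 eV. Deforming the partners into their saddle-point shapes carries a price, and the electronic distortion energy of partner A at B3LYP-D3(BJ)/def2-SVP in the gas phase, 45.9 kcal/mol, is larger than that of partner B, 20.0 kcal/mol. In the balance of the step, the 45.9 kcal/mol of electronic energy to distort partner A, the 20.0 kcal/mol of electronic energy to distort partner B and the electronic interaction energy of -23.1 kcal/mol between them add up to the barrier of 42.8 kcal/mol in electronic energy above the separated molecules at B3LYP-D3(BJ)/def2-SVP in the gas phase.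

From one end of the path to the other, the calculation gives a -21.2 kcal/mol reaction energy in electronic energy between the minima at the two ends of the path at ωB97M-V/def2-TZVP//B3LYP-D3(BJ)/def2-SVP in the gas phase. The climb to the saddle point comes out as a barrier in electronic energy above the complex of the two partners at ωB97M-V/def2-TZVP//B3LYP-D3(BJ)/def2-SVP in the gas phase that comes to 55.3 kcal/mol. The blind forecast of 33.0 kcal/mol for the barrier in electronic energy above the complex of the two partners at ωB97M-V/def2-TZVP//B3LYP-D3(BJ)/def2-SVP in the gas phase was 22.3 kcal/mol too low.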